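What actually happens when this five-membered ring falls apart, and how high is the barrier?

Let us read the drawing before anything else: `O=[c:7]1[o:8][c:2](-c2ccc(-c3ccc(F)cc3)s2)[n:4][s:9]1>>O=[C:7]=[O:8].Fc1ccc(-c2ccc([C:2]#[N+:4][S-:9])s2)cc1`. The heterocycle of the reactant is a five-membered ring, and its atoms run C7, O8, C2, N4, S9 and back to C7. C2 carries a thiophene ring, joined through one of the two carbons that flank the thiophene sulfur. The other flanking carbon bears a fluorophenyl group, with the fluorine para to its link. C7 is a carbonyl carbon: outside the ring it holds a doubly bonded oxygen, and inside the ring it stands between O8 and S9. N4 and S9 carry no substituent at all.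

Now count neighbours on the two sides. C2 has three in the reactant: O8, N4 and the thiophene carbon. In the product it has two, N4 and that same thiophene carbon. C7 also has three, namely O8, S9 and the carbonyl oxygen, and in the product it has the two oxygens. O8 starts with two neighbours, C7 and C2, and keeps C7 alone. S9 starts with two, N4 and C7, and keeps N4 alone. So C2-O8 breaks and S9-C7 breaks.

Those two cuts divide the ring into two fragments. One holds C7, O8 and the carbonyl oxygen, and that is carbon dioxide, `O=[C:7]=[O:8]`. The other holds C2, N4 and S9 with the whole aryl tail, `Fc1ccc(-c2ccc([C:2]#[N+:4][S-:9])s2)cc1`. C7-O8 rises to a double bond. In the second fragment C2 and N4 are drawn with a triple bond, with a formal plus on N4 and a formal minus on S9. Nitrogen and sulfur stay bonded throughout. No bond of the thiophene or of the fluorophenyl group changes, and the link from C2 to the thiophene stays. All of this belongs to one step: one reactant, one saddle point, two products.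

Each number in a solvent rests on single points at the gas-phase geometries, in electronic energy at B3LYP-D3(BJ)/def2-SVP, and is set against the gas phase; the barrier is counted from the minimum at the reactant end of the path; up to 0.5 kcal/mol counts as about the same. The calculation finds a barrier of 33.8 kcal/mol in the gas phase for this fragmentation. In the conductor-like model acetonitrile lowers the barrier by 1.0 kcal/mol and toluene lowers it by 0.5 kcal/mol: the second counts as about the same as in the gas phase. In SMD acetonitrile lowers the barrier by 1.0 kcal/mol and toluene lowers it by 0.7 kcal/mol. Which of the two continuum models is used, the conductor-like one or SMD, moves the barrier by no more than 0.5 kcal/mol for either solvent. By charge is meant the IAO charge. The labelled atoms are the five ring atoms as drawn, C2, N4, S9, C7 and O8, and at them C2-O8 and S9-C7 break, C7-O8 rises to a double bond and C2-N4 becomes the triple bond of the drawn product. Signs aside, the labelled atoms bear 0.20 e less charge at the transition state than at the reactant end of the path. Of every 100 steps computed alike whose labelled atoms bear over 0.10 e less charge, signs aside, at the transition state, acetonitrile in the conductor-like model lowers the barrier in 31, leaves it about the same in 35 and raises it in 34: this step is one of the 31 with the lower barrier; in SMD acetonitrile lowers this step's barrier. With the geometries unchanged, a better level, ωB97M-V/def2-TZVP, gives this step a gas-phase barrier of 42.1 kcal/mol.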